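Both reactants share one core: a four-membered ring of one oxygen and three carbons, with a trifluoromethyl group on its double bond, as in `FC(F)(F)[C:8]1=[CH:5][C@@H:4](C2CC2)[O:2]1` and `Fc1c(F)c(F)c([C@@H:4]2[CH:5]=[C:8](C(F)(F)F)[O:2]2)c(F)c1F`. The step drawn for the cyclopropyl member is `FC(F)(F)[C:8]1=[CH:5][C@@H:4](C2CC2)[O:2]1>>FC(F)(F)[C:8](/[CH:5]=[CH:4]/C1CC1)=[O:2]`, and the pentafluorophenyl member runs through the same atoms, `Fc1c(F)c(F)c([C@@H:4]2[CH:5]=[C:8](C(F)(F)F)[O:2]2)c(F)c1F>>Fc1c(F)c(F)c(/[CH:4]=[CH:5]/[C:8](C(F)(F)F)=[O:2])c(F)c1F`. In each, O2-C4 breaks, O2-C8 rises to a double bond, C5-C4 rises to a double bond and C8-C5 drops to a single bond. The ring gives way to a chain that holds a ketone next to the trifluoromethyl group.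

Only the group on C4 differs: a cyclopropyl group in one member, a pentafluorophenyl group in the other. C4 is an atom that loses a bond, its bond to O2, and the exchanged group stands directly on it. The other ring atoms, C5, C8 and O2, carry the same substituents in both members. How high is the barrier with each group on C4? What happens at the transition state to the breaking bond that starts at this very atom? And where does each reaction end?

Here the level is ωB97M-V/def2-TZVP//B3LYP-D3(BJ)/def2-SVP in the gas phase, energies are told in electronic energy and a barrier is measured from the minimum at the reactant end of the path, save where something else is named. In the calculation, going from the cyclopropyl member to the pentafluorophenyl member raises the barrier in electronic energy above the minimum at the reactant end of the path at ωB97M-V/def2-TZVP//B3LYP-D3(BJ)/def2-SVP in the gas phase by 1.1 kcal/mol, from 20.4 kcal/mol to 21.5 kcal/mol.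

Each transition state now comes under view. The bond to ask about is O2-C4, which ends on the atom bearing the exchanged group. Bond orders are Wiberg bond orders in the IAO basis, at B3LYP-D3(BJ)/def2-SVP. How long is O2-C4 in each member, and what share of its change in bond order has it made at that point? Set side by side, the two members are about the same in the O2-C4 distance and the share of its change in bond order that O2-C4 has made, all at the transition state. As for the place of the saddle point along the path, the transition state is central in both members.

The other end of the path remains, the open-chain products. For these products, the reaction energy in electronic energy between the minima at the two ends of the path at ωB97M-V/def2-TZVP//B3LYP-D3(BJ)/def2-SVP in the gas phase for the pentafluorophenyl member, -27.7 kcal/mol, is lower than that for the cyclopropyl member, -26.4 kcal/mol.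

How far does the difference in barrier hang on the level? The calculation also yields a barrier of 17.5 kcal/mol in electronic energy above the minimum at the reactant end of the path at B3LYP-D3(BJ)/def2-SVP in the gas phase for the cyclopropyl member, alongside a barrier of 17.2 kcal/mol in electronic energy above the minimum at the reactant end of the path at B3LYP-D3(BJ)/def2-SVP in the gas phase for the pentafluorophenyl member.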